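`[Rh+2:5]<-1<-2<-3<-4(<-[n:4]5c(n6c(cc(n6)-c6ccccc6)nc5CC)-c5[cH:6]cccc5)([O:3]C(C)=[O:1])<-[cH-]5[cH]1[cH]2[cH]4[cH]53`

Some things stay put here. The cyclopentadienyl ring sits on rhodium on both sides, and N4 stays bonded to the metal. N4 belongs to a six-membered ring with three nitrogens. That ring is fused to a five-membered ring with two adjacent nitrogens, and the five-membered ring carries a phenyl group. An ethyl group sits on one carbon next to N4, and a second phenyl group sits on the other. All of that passes through unchanged, except the second phenyl group, which reacts at one carbon. I draw the step: `[Rh+2:5]<-1<-2<-3<-4(<-[n:4]5c(n6c(cc(n6)-c6ccccc6)nc5CC)-c5[cH:6]cccc5)([O:3]C(C)=[O:1])<-[cH-]5[cH]1[cH]2[cH]4[cH]53>>[Rh+2:5]<-1<-2<-3<-4<-5(<-[cH]6[cH]4[cH]1[cH]2[cH-]63)([c:6]1c(cccc1)-c1n2nc(-c3ccccc3)cc2nc([n:4]51)CC)<-[O:3]=C(C)[OH:1]`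

In the starting complex Rh5 carries cyclopentadienyl and acetate. The acetate holds the metal through O3, and O1 hangs free. C6 is an ortho carbon of the second phenyl group, and it carries H6. In kind, the step is a metalation of an aromatic carbon by rhodium, with the proton passed to a bound carboxylate. As drawn, Rh5-C6 and H6-O1 form, and C6-H6 breaks. At the finish I read acetic acid, held on the metal through O3, with the former H6 on O1. I also read a new five-membered ring: Rh5, C6, N4 and the two carbons between them. The source of both energies and geometries is OrbMol v2, which is a neural network potential.

The drawing leaves me some questions. Is C6 already in contact with the metal before the proton moves? How far has H6 travelled at the top, and does it travel in a straight path? Do N4 and O3 keep their hold? What shape does the new ring take?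

I begin with the carbon. At the start C6 touches Rh5, although the drawing gives no bond. Rh5-C6 moves from 2.53 Å through 2.21 Å at the top to 2.01 Å. Now I follow the proton. C6-H6 is 1.09 Å at the outset and 1.28 Å at the top. At the top H6-O1 is 1.39 Å, at the finish 0.98 Å. At the top the angle C6-H6-O1 comes to 165°. Then I turn to the neighbours on the metal. Rh5-N4 is 2.11 Å at all three points. Rh5-O3 is 2.02 Å at the outset, 2.06 Å at the top and 2.14 Å at the finish. Last comes the new ring. At the top the angle N4-Rh5-C6 is 78°, at the finish 79°.

Now the energies, and first what they stand on. OrbMol v2 approximates ωB97M-V/def2-TZVPD; a small network trained at this level on similar steps corrected its electronic energies. The system bears one positive charge in all, and no counterion was included. The scale is gas-phase electronic energy, from the first minimum. The step asks for a climb of 4.5 kcal/mol to the saddle point. The barrier is that of one initial conformer. The step ends 15.6 kcal/mol below its start. I also note 20.1 kcal/mol for the reverse step.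

I keep the limits in view as well. The electronic energies hold no zero-point energy, and a hydrogen moves in this step. Opening the carboxylate chelate comes before this step and is not in the barrier. The earlier and later steps of the cycle were left out.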